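In `COC(=O)c1cccc(-[n:7]2[n:2][c:3](C)[o:9][c:6]2=O)c1>>COC(=O)c1cccc([N-:7][N+:2]#[C:3]C)c1.O=[C:6]=[O:9]`, a methyl group sits on C3, a carbonyl oxygen sits on C6, and N7 bears a benzene ring with a methyl ester group meta to N7. The reactant is a neutral five-membered ring built from two carbon atoms, two neighbouring nitrogen atoms and one oxygen atom. Round this ring, N7 is bonded to N2 and C6, N2 to C3, C3 to O9, and O9 to C6. N2 and O9 carry no substituent, and C6 is bonded to three oxygen or nitrogen atoms: N7, O9 and its carbonyl oxygen. C3 has N2, O9 and the methyl carbon as its neighbours. The reaction takes one molecule to two, and the ring opens at two places: C3-O9 breaks and N7-C6 breaks. C6 departs with its carbonyl oxygen and with O9 as carbon dioxide, a linear molecule in which C6-O9 rises to a double bond. The other product is an open chain with a triple bond between C3 and N2, a formal positive charge on N2 and a formal negative charge on N7, which has N2 and the benzene ring as its two neighbours.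
For this reaction's class there is a card (a summary in numbers, counted over reactions of one class), made from 33 reactions that we computed ourselves; as drawn, each is a loss of carbon dioxide from a 1,3,4-oxadiazol-2(3H)-one to a nitrile imine; all of them start from a 1,3,4-oxadiazol-2(3H)-one with a methyl, phenyl or pentafluorophenyl group at position 5 and a carbon-bound group on the nitrogen at position 3. All energies here are electronic, at ωB97M-V/def2-TZVP//B3LYP-D3(BJ)/def2-SVP in the gas phase, and a barrier is measured from the minimum at the reactant end of the path. With 59.2 kcal/mol as their median, eight of ten of the card's barriers fall between 57.3 kcal/mol and 60.1 kcal/mol. As an estimate for a member left out, the median of the others has a mean absolute error of 0.9 kcal/mol; for 88% of the members it lies within two kcal/mol. For this reaction, left out of the count, the card says 59.2 kcal/mol. 58.9 kcal/mol is the barrier from this reaction's own calculation. This barrier lies inside the span in which eight of ten of the card's barriers lie. The estimate is 0.3 kcal/mol too high; this miss is smaller than the card's mean error, 0.9 kcal/mol. At the saddle point, for C3-O9 eight of ten of the card's reactions have 2.27 Å to 2.46 Å, the card estimates 2.30 Å, and the calculation gives 2.30 Å; for N7-C6 eight of ten of the card's reactions have 1.66 Å to 1.78 Å, the card estimates 1.76 Å, and the calculation gives 1.76 Å.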